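One bond has to be made in `CO[C:9](=[CH2:5])[CH-:8][N+:1](CC(C)C)=[CH2:7]>>CO[C:9]1=[CH:8][N:1](CC(C)C)[CH2:7][CH2:5]1`, and that bond is C7-C5; no bond is drawn as broken. C9-C5 drops to a single bond. N1-C7 drops to a single bond too. C8-C9 rises to a double bond. In the reactant, N1 carries the positive formal charge and C8 the negative one, while C7 and C5 are the two methylene ends, C7 doubly bonded to N1 and C5 doubly bonded to C9, which bears the methoxy group. The chain C5, C9, C8, N1, C7 links the two ends, so joining them closes a ring. The product `COC1=CN(CC(C)C)CC1` carries no formal charges, holds a five-membered ring, and keeps the methoxy group on one ring carbon and the isobutyl group on the ring nitrogen.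

The step drawn here, read from left to right, is a 1,5-electrocyclisation of a C-vinyl azomethine ylide.

How high is the climb to the saddle point? And how much does that number depend on the choices behind it: the point from which the count starts and the level of theory applied to the same geometries?

Unless something else is named, barriers are counted from the reactant at its lowest located minimum and given in electronic energy, in the gas phase, at ωB97M-V/def2-TZVP//B3LYP-D3(BJ)/def2-SVP. For this ring closure the calculation arrives at a barrier that comes to 11.8 kcal/mol in electronic energy above the reactant at its lowest located minimum at ωB97M-V/def2-TZVP//B3LYP-D3(BJ)/def2-SVP in the gas phase.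

From where, then, is the count taken? The path has a starting point of its own. With it comes a barrier that comes to 10.3 kcal/mol in electronic energy above the minimum at the reactant end of the path at ωB97M-V/def2-TZVP//B3LYP-D3(BJ)/def2-SVP in the gas phase.

Next comes the level of theory. With the saddle point and the minima on both sides kept as optimised at B3LYP-D3(BJ)/def2-SVP, the barrier in electronic energy above the reactant at its lowest located minimum in the gas phase comes to 13.5 kcal/mol at B3LYP-D3(BJ)/def2-SVP, 12.2 kcal/mol at B3LYP-D3(BJ)/6-31G(d), 13.5 kcal/mol at B3LYP-D3(BJ)/def2-TZVP, 12.4 kcal/mol at PBE0-D3(BJ)/def2-TZVP and 11.8 kcal/mol at ωB97M-V/def2-TZVP. Two of the comparisons keep the functional and change the basis set. Set against B3LYP-D3(BJ)/def2-SVP, B3LYP-D3(BJ)/6-31G(d)//B3LYP-D3(BJ)/def2-SVP lowers the barrier, counted from the reactant at its lowest located minimum, by 1.3 kcal/mol; both barriers are in electronic energy in the gas phase. In the second of them, set against B3LYP-D3(BJ)/def2-SVP, B3LYP-D3(BJ)/def2-TZVP//B3LYP-D3(BJ)/def2-SVP moves the barrier, counted from the reactant at its lowest located minimum, by 0.0 kcal/mol: the two values count as about the same; both barriers are in electronic energy in the gas phase. A third comparison changes the functional as well. Set against B3LYP-D3(BJ)/def2-SVP, PBE0-D3(BJ)/def2-TZVP//B3LYP-D3(BJ)/def2-SVP lowers the barrier, counted from the reactant at its lowest located minimum, by 1.1 kcal/mol; both barriers are in electronic energy in the gas phase.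

Where does the step lead? The ring closure has a reaction energy that comes to -43.5 kcal/mol in electronic energy between the minima at the two ends of the path at ωB97M-V/def2-TZVP//B3LYP-D3(BJ)/def2-SVP in the gas phase. The same closure shows a reaction energy that comes to -37.3 kcal/mol in electronic energy between the minima at the two ends of the path at B3LYP-D3(BJ)/def2-SVP in the gas phase.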